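On the left of `CC(C)[C@@H:9]1[C:8](C)=[CH:4][C:5]1=O>>CC(C)/[CH:9]=[C:8](/C)[CH:4]=[C:5]=O`, C9 carries an isopropyl group and one hydrogen, C8 a methyl group, C4 one hydrogen and C5 the carbonyl oxygen. The reactant is drawn with a four-membered ring. On the right that ring is open: C5-C9 breaks, C5-C4 rises to a double bond, C8-C9 rises to a double bond, and C4-C8 drops to a single bond.

The step drawn here, read from left to right, is an electrocyclic ring opening of a cyclobutenone to a vinylketene.

How high is the barrier of this step? And is there one number for it, or does the answer change with the kind of energy, with the level and with the surrounding medium? To begin, one convention has to be laid down: the level is ωB97M-V/def2-TZVP//B3LYP-D3(BJ)/def2-SVP in the gas phase, the energies are given in electronic energy and a barrier is counted from the reactant at its lowest located minimum, unless something else is named. Under it, the calculation finds a barrier that comes to 32.6 kcal/mol in electronic energy above the reactant at its lowest located minimum at ωB97M-V/def2-TZVP//B3LYP-D3(BJ)/def2-SVP in the gas phase.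

What becomes of that number once the nuclei are allowed to vibrate? The saddle point then lies at a barrier that comes to 30.7 kcal/mol in electronic energy with zero-point energy above the reactant at its lowest located minimum at ωB97M-V/def2-TZVP//B3LYP-D3(BJ)/def2-SVP in the gas phase. Passing on to enthalpy, the step has a barrier that comes to 30.9 kcal/mol in enthalpy above the reactant at its lowest located minimum at ωB97M-V/def2-TZVP//B3LYP-D3(BJ)/def2-SVP in the gas phase.

Which number belongs to the free energy of activation? The quantity in question is the difference between the saddle point and the reactant minimum that fixes the rate constant of the step. The harmonic treatment yields a barrier that comes to 30.3 kcal/mol in free energy (harmonic, 1 atm) above the reactant at its lowest located minimum at ωB97M-V/def2-TZVP//B3LYP-D3(BJ)/def2-SVP in the gas phase. With the other standard state, the same treatment comes to a barrier that comes to 30.3 kcal/mol in free energy (harmonic, 1 M) above the reactant at its lowest located minimum at ωB97M-V/def2-TZVP//B3LYP-D3(BJ)/def2-SVP in the gas phase. Treating the low modes apart brings a barrier that comes to 30.5 kcal/mol in free energy (low modes after Grimme, 1 atm) above the reactant at its lowest located minimum at ωB97M-V/def2-TZVP//B3LYP-D3(BJ)/def2-SVP in the gas phase. The final entry, with both changes in place, is a barrier that comes to 30.5 kcal/mol in free energy (low modes after Grimme, 1 M) above the reactant at its lowest located minimum at ωB97M-V/def2-TZVP//B3LYP-D3(BJ)/def2-SVP in the gas phase.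

What happens when the structures stay as they are and only the method of the energy is exchanged? One set of structures, the saddle point and the minima on both sides as optimised at B3LYP-D3(BJ)/def2-SVP, gives a barrier in electronic energy above the reactant at its lowest located minimum in the gas phase of 30.0 kcal/mol at B3LYP-D3(BJ)/def2-SVP, 29.9 kcal/mol at B3LYP-D3(BJ)/6-31G(d), 28.1 kcal/mol at B3LYP-D3(BJ)/def2-TZVP and 32.6 kcal/mol at ωB97M-V/def2-TZVP. Starting from the geometry's own level, going from B3LYP-D3(BJ)/def2-SVP to B3LYP-D3(BJ)/6-31G(d)//B3LYP-D3(BJ)/def2-SVP, in electronic energy in the gas phase, moves the barrier, counted from the reactant at its lowest located minimum, by 0.1 kcal/mol: the two values count as about the same. In a second comparison, going from B3LYP-D3(BJ)/def2-SVP to B3LYP-D3(BJ)/def2-TZVP//B3LYP-D3(BJ)/def2-SVP, in electronic energy in the gas phase, lowers the barrier, counted from the reactant at its lowest located minimum, by 1.9 kcal/mol.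

What does a surrounding continuum do to the barrier? In the first model, at B3LYP-D3(BJ)/def2-SVP, in electronic energy, the SMD (solvation model based on density) continuum model of toluene in place of the gas phase raises the barrier, counted from the reactant at its lowest located minimum, by 1.2 kcal/mol. In the next, at B3LYP-D3(BJ)/def2-SVP, in electronic energy, a conductor-like polarizable continuum model of acetonitrile in place of the gas phase raises the barrier, counted from the reactant at its lowest located minimum, by 1.9 kcal/mol. In the third, at B3LYP-D3(BJ)/def2-SVP, in electronic energy, the SMD (solvation model based on density) continuum model of acetonitrile in place of the gas phase raises the barrier, counted from the reactant at its lowest located minimum, by 2.0 kcal/mol.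

Where, finally, does the step lead once the ring has opened? The step has a 1.8 kcal/mol reaction energy in electronic energy between the minima at the two ends of the path at ωB97M-V/def2-TZVP//B3LYP-D3(BJ)/def2-SVP in the gas phase. The same path shows a 0.4 kcal/mol reaction energy in electronic energy between the minima at the two ends of the path at B3LYP-D3(BJ)/def2-SVP in the gas phase.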